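The forecaster pictured an all-nitrogen dipole at once. The reaction as drawn is this: `COC(=O)[N-:7]/[N+:3](C)=[N:9]/C.Br[C:6]#[CH:2]>>COC(=O)[N:7]1[N:3](C)[N:9](C)[C:6](Br)=[CH:2]1`. As drawn, from left to right, this step is a 1,3-dipolar cycloaddition of an azimine to an alkyne. Partner A is `C/[N:9]=[N+:3](\C)[N-:7]C(=O)OC`, which bears N3, N7 and N9, and partner B is `[CH:2]#[C:6]Br`, which bears C2 and C6.

What can be read directly from the drawing? In partner A a chain of three nitrogens runs from N7 through N3 to N9. N7 bears the methoxycarbonyl group and a formal negative charge, N3 bears a methyl group and a formal positive charge, and N9 bears a methyl group. In partner B a triple bond joins C6, which bears the bromine, to C2, which bears a hydrogen. Two bonds form, N9-C6 and N7-C2. The product is a five-membered ring of N7, N3, N9, C6 and C2, with a double bond between C6 and C2, and the N3-N9 double bond has dropped to a single bond.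

How high should the climb be? The forecaster reasoned that the azimine was a high-energy dipole with a small gap between its frontier orbitals. It judged that an alkyne bearing a halogen would be a reasonably good partner. The barrier from the complex should then be low.

Which forming bond should be the shorter at the saddle point? The forecaster reasoned that N7 was the natural nucleophilic end of the dipole. It expected the open terminal carbon C2 to be the electron-poorer one. N7-C2 should therefore run ahead. N9-C6, at the bromine-bearing carbon, should lag appreciably and still be long.

Where on the path should the saddle point stand? The forecaster reasoned that a charge-separated dipole turning into a neutral ring would release a great deal of energy. With a low barrier as well, the transition state should stand before the midpoint. It concluded that the transition state would be early.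

What do the forming bonds measure in the calculation? The optimised saddle point has N9-C6 at 2.23 Å at the transition state. The forecast of 2.45 Å for N9-C6 is 0.22 Å longer than the calculated value. The same structure shows N7-C2 at 2.18 Å. The forecast of 2.15 Å for N7-C2 is 0.03 Å shorter than the calculated value and counts as a hit. Set side by side, N9-C6 at the transition state, 2.23 Å, is longer than N7-C2, 2.18 Å. The closed ring has N9-C6 at 1.40 Å at the product end of the path and N7-C2 at 1.43 Å.

How far have the bonds come at the saddle point? Charges are IAO charges and bond orders are Wiberg bond orders in the IAO basis, at B3LYP-D3(BJ)/def2-SVP. The two new bonds show an N9-C6 bond order of 0.29 at the transition state and an N7-C2 bond order of 0.29. Within the old framework the calculation has an N9-N3 bond order of 1.38, an N3-N7 bond order of 1.25 and a C6-C2 bond order of 2.50. In terms of progress, N9-C6 stands at 26% of its change in bond order, and N7-C2 stands at 29% of its change in bond order. On average the two forming bonds stand at 28% of their change in bond order. Over the route from complex to ring, the path has a single stage, and along the path N7-C2 and N9-C6 change together. On the place of the saddle point: the blind forecast that the transition state would be early holds: the transition state is early.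

What does the passage cost in energy? Barriers are counted from the complex of the two partners; unless something else is named they are given in electronic energy, in the gas phase, at ωB97M-V/def2-TZVP//B3LYP-D3(BJ)/def2-SVP. Between the two ends of the path the calculation has a reaction energy of -51.8 kcal/mol in electronic energy between the minima at the two ends of the path at ωB97M-V/def2-TZVP//B3LYP-D3(BJ)/def2-SVP in the gas phase. The saddle point can also be taken apart into its two partners: the 10.2 kcal/mol of electronic energy to distort partner A, the 10.3 kcal/mol of electronic energy to distort partner B and the electronic interaction energy of -14.9 kcal/mol between them add up to the barrier of 5.6 kcal/mol in electronic energy above the separated molecules at B3LYP-D3(BJ)/def2-SVP in the gas phase. The surrounding medium enters next: going from the gas phase to a conductor-like polarizable continuum model of acetonitrile at B3LYP-D3(BJ)/def2-SVP, in electronic energy, raises the barrier, counted from the separated molecules, by 4.7 kcal/mol. A second description of the surroundings enters as well: going from the gas phase to the SMD (solvation model based on density) continuum model of acetonitrile at B3LYP-D3(BJ)/def2-SVP, in electronic energy, raises the barrier, counted from the separated molecules, by 2.9 kcal/mol. Beside these stands a 16.4 kcal/mol barrier in electronic energy above the complex of the two partners at B3LYP-D3(BJ)/def2-SVP in the gas phase. Keep basis-set superposition in mind: with a double-zeta basis, partners that sit close use each other's basis functions, so the complex and the saddle point both come out a few kcal/mol too low relative to the separated molecules.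

How high is the barrier from the complex? The calculation arrives at an 18.8 kcal/mol barrier in electronic energy above the complex of the two partners at ωB97M-V/def2-TZVP//B3LYP-D3(BJ)/def2-SVP in the gas phase. The blind forecast of 14.0 kcal/mol for the barrier in electronic energy above the complex of the two partners at ωB97M-V/def2-TZVP//B3LYP-D3(BJ)/def2-SVP in the gas phase lies 4.8 kcal/mol under the calculated value.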